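What did the forecaster have to go on? It saw the two reactants, `[H]/[N:3]=[C:9](/C)N` and `C[NH:7][NH:6]C`, the two products, `C/[N:7]=[N:6]\C` and `C[CH:9](N)[NH2:3]`, and the bonds that change. It saw no number from any calculation.

What do the drawn structures say? H7 sits on N7 and H6 on N6 in the reactant; in the product the former H7 sits on C9 and the former H6 on N3. So C9-H7 forms and N3-H6 forms, while H7-N7 breaks and H6-N6 breaks. N7-N6 rises to a double bond, and C9-N3 drops to a single bond. The reacting atoms N7, H7, C9, N3, H6 and N6 form a ring of six at the transition state.

How high did the forecaster put the barrier? The forecaster reasoned that six atoms must line up and two strong bonds must stretch at once, so it expected a costly climb. It thought that hydridic character on the hydrogen bound for carbon and protic character on the one bound for N3 would polarise the ring and help somewhat.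

Where did it place the transition state? The forecaster judged that the two sides of the reaction should differ little in energy. From that it expected a central saddle point.

What of the hydrogen that goes to carbon? The forecaster argued that a bond from carbon to hydrogen should form less readily than one from nitrogen to hydrogen. It therefore expected C9-H7 to be long at the saddle point, and it expected H7-N7 to be clearly stretched.

What does the saddle point look like in the calculation? The saddle point and the energies, at B3LYP-D3/TZVP, come from the RGD1 data set, which assigned the saddle point to this reaction with a trained classifier and reports no path followed from it at a DFT level; ours, on the data set's geometries, are the bond orders and charges, at B3LYP-D3(BJ)/def2-SVP. The geometry has lengths of 1.53 Å for C9-H7 and 1.10 Å for N3-H6 and 1.15 Å for H7-N7 and 1.57 Å for H6-N6 at the transition state.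

How far has each bond changed there? A word on terms: by bond order is meant the Wiberg bond order in the IAO basis, by charge the IAO charge, at B3LYP-D3(BJ)/def2-SVP on the data set's geometries. For the hydrogen going to carbon, C9-H7 has made 28% of its change in bond order at the transition state, and H7-N7 has made 29% of its change in bond order. For the hydrogen going to nitrogen, N3-H6 has made 73% of its change in bond order, and H6-N6 has made 74% of its change in bond order. Between the two forming bonds, N3-H6 is further along than C9-H7 at the transition state. Between the two breaking bonds, at the transition state, H6-N6 is further along than H7-N7. Over the ring, on average the four forming and breaking bonds stand at 51% of their change in bond order at the transition state.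

What happens to the two bonds between heavy atoms? The calculation gives an N7-N6 bond order of 1.28 and a C9-N3 bond order of 1.22.

How are the energies counted? Here the level is B3LYP-D3/TZVP in the gas phase and the energies are given in electronic energy, unless something else is named; a barrier is counted from the separate reactants, each as the data set optimised it on its own.

How high is the climb? The calculation gives a 47.5 kcal/mol barrier in electronic energy at B3LYP-D3/TZVP in the gas phase (above the separate reactants, each as the data set optimised it on its own).

How do the two sides compare? The calculation gives a reaction energy in electronic energy at B3LYP-D3/TZVP in the gas phase (between the molecules of the two sides, each as the data set optimised it on its own) that comes to 15.8 kcal/mol. At this level and counted this way, the two sides lie further apart in energy than the forecaster guessed, with the products higher.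

And the way back? It meets a reverse barrier of 31.7 kcal/mol in electronic energy at B3LYP-D3/TZVP in the gas phase (above the separate products, each as the data set optimised it on its own).

Now the verdicts, one at a time. On the barrier: the blind forecast of 35.0 kcal/mol for the barrier in electronic energy at B3LYP-D3/TZVP in the gas phase (above the separate reactants, each as the data set optimised it on its own) came out 12.5 kcal/mol too low.

On the position of the saddle point: the blind forecast that the transition state would be central holds: the saddle point is central.

On the forming bond to carbon: the blind forecast of 1.45 Å for C9-H7 at the transition state came out 0.08 Å too short, which counts as a hit.

On the breaking bond at N7: the forecast of 1.30 Å for H7-N7 came out 0.15 Å too long, which counts as a hit. A second calculation, at the more reliable ωB97M-V/def2-TZVP//B3LYP-D3(BJ)/def2-SVP and with each molecule at its lowest located minimum, gives this step a forward barrier of 54.9 kcal/mol.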